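Student: What happens to the atoms when this nitrile ylide meets this alkene, and how high is the barrier?

Tutor: Take the drawing, `[CH:8]#[N+:5][CH2-:9].CCC[C:1]1=[CH:2]CCC1>>CCC[C@:1]12CCC[C@H:2]1[CH:8]=[N:5][CH2:9]2`, and read what sits on the reacting atoms: one hydrogen on C8, two hydrogens on C9, a propyl chain on C1 and one hydrogen on C2. As drawn, from left to right, this step is a 1,3-dipolar cycloaddition of a nitrile ylide to an alkene. The ylide is a chain of three atoms, C8, N5 and C9, with a triple bond between C8 and N5, the formal plus charge on N5 and the formal minus charge on C9. The alkene is a ring of five carbons with its double bond inside the ring. Two bonds form. C8-C2 joins the hydrogen-bearing end of the ylide to the ring carbon with the hydrogen, and C9-C1 joins the methylene end to the ring carbon with the propyl chain. The C2-C1 double bond drops to a single bond. New in the product is a second ring of five members, fused to the old ring. It runs through C1, C2, C8, N5 and C9. C1 now bears four carbon neighbours, C2 bears C8 and its hydrogen, and C8 has a double bond to N5.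

Measured from the separated molecules, the two barriers share one level, B3LYP-D3(BJ)/def2-SVP in the gas phase, which also gave geometries and harmonic frequencies; in this class two molecules meet at the saddle point. Vibrations keep half a quantum each even at absolute zero: the zero-point energy; its change on the way to the saddle point goes into the barrier. The electronic barrier of this step, 7.5 kcal/mol, becomes 8.9 kcal/mol with zero-point energy: the correction amounts to +1.4 kcal/mol. The median of the corrections over 250 counted steps of this class is +1.2 kcal/mol; between +0.9 kcal/mol and +1.6 kcal/mol lie four of five; the step told here lies inside that range. Once 1.2 kcal/mol was added, the electronic barrier came within the margin, 0.4 kcal/mol, of the barrier with zero-point energy in at least four of five counted steps; estimate a further step likewise. Checked on this step itself: 8.7 kcal/mol from the rule, 8.9 kcal/mol from the calculation, a distance of 0.2 kcal/mol, inside the margin.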